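`C[N:7]1[C:9](=[O:1])[C:5](=O)[C:4](Cl)=[C:6]1c1c(F)c(F)c(F)c(F)c1F>>C/[N:7]=[C:6](\c1c(F)c(F)c(F)c(F)c1F)[C:4](Cl)=[C:5]=O.[C-:9]#[O+:1]`

`C[Si](C)(C)C[C:6]1=[C:4](Cl)[C:5](=[O:2])[C:9](=[O:1])[N:7]1C>>C[Si](C)(C)C/[C:6](=[N:7]\C)[C:4](Cl)=[C:5]=[O:2].[C-:9]#[O+:1]`

Read from left to right, both reactions drawn here are of one class: each is a loss of carbon monoxide from a pyrrole-2,3-dione to an imidoylketene.

The pentafluorophenyl member and the (trimethylsilyl)methyl member share one reactant core, a five-membered ring of four carbons and a nitrogen. Around this ring, N7 carries a methyl group and is bonded to C9 and C6. C9 and C5 are neighbouring carbonyl carbons, with O1 on C9, and C4 carries a chlorine and is doubly bonded to C6. In both reactions two bonds break, N7-C9 and C9-C5, and the drawing shows none forming. These two breaks open the ring and release C9 with O1 as carbon monoxide. In the remaining chain, N7-C6 rises to a double bond, C4-C6 drops to a single bond, and C5-C4 rises to a double bond; in the carbon monoxide, C9-O1 rises to a triple bond. The methyl group stays on N7 and the chlorine on C4.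

The one group that differs stands on C6. In the pentafluorophenyl member it is a benzene ring with five fluorines, joined to C6 through a ring carbon. In the (trimethylsilyl)methyl member it is a methylene carbon joined to C6 and to a silicon that carries three methyl groups. C6 belongs to neither breaking bond, but it is directly bonded to N7, which loses its bond to C9. The group remains on C6 in each open-chain imidoylketene, the product formed alongside carbon monoxide.

Gaps of 1.0 kcal/mol or less are left uncalled; the geometries come from B3LYP-D3(BJ)/def2-SVP for both levels; the kind of energy and the medium stay the same throughout: electronic energy, in the gas phase; either member's barrier starts from the reactant at its lowest located minimum.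

At B3LYP/def2-SVP, the pentafluorophenyl member has a barrier of 49.0 kcal/mol and the (trimethylsilyl)methyl member one of 52.5 kcal/mol: the two lie 3.5 kcal/mol apart, and the pentafluorophenyl member has the lower barrier.

The pentafluorophenyl member comes to a barrier of 48.2 kcal/mol at B3LYP-D3(BJ)/def2-SVP, the (trimethylsilyl)methyl member to one of 51.7 kcal/mol, a gap of 3.5 kcal/mol with the pentafluorophenyl member as the lower.

Between B3LYP/def2-SVP and B3LYP-D3(BJ)/def2-SVP the two barriers move by -0.8 kcal/mol (the pentafluorophenyl member) and -0.8 kcal/mol (the (trimethylsilyl)methyl member); the gap, the (trimethylsilyl)methyl member's barrier less the pentafluorophenyl member's, stays at +3.5 kcal/mol: unchanged to the tenth.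

Across 252 counted pairs of 158 reactions in this class, the median size of a barrier's move is 0.6 kcal/mol, that of a gap's move 0.2 kcal/mol; 0.6 kcal/mol or less is the move of eight gaps in ten; the order that is called at B3LYP/def2-SVP, in 188 pairs, stands at B3LYP-D3(BJ)/def2-SVP in 181, is turned round in none and is too close to call in 7; this pair is among those counted.

With a further pair of the class in view, the estimate of the gap at B3LYP-D3(BJ)/def2-SVP is the gap at B3LYP/def2-SVP, to within 0.6 kcal/mol in eight cases of ten; against a gap's 0.2 kcal/mol, a barrier's own median move is 0.6 kcal/mol: twice as much or more; what is counted is what the change of level does to a pair's gap, not the error of either level.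

The gap of this pair moves by 0.0 kcal/mol, which lies within the 0.6 kcal/mol that covers eight cases of ten; the order of the two holds, with the pentafluorophenyl member the lower at B3LYP/def2-SVP as at B3LYP-D3(BJ)/def2-SVP.

How often such an estimate holds was counted on some computed cases of the class; for further cases it may hold less often.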